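Start with what hangs on the reacting atoms in `C/[N+:5]([CH2-:4])=[CH:2]/C#N.CO[C:9](C)=[CH2:1]>>CO[C@@:9]1(C)[CH2:4][N:5](C)[C@@H:2](C#N)[CH2:1]1`. As drawn, from left to right, this step is a 1,3-dipolar cycloaddition of an azomethine ylide to an alkene. On the ylide, C4 is a bare methylene carrying the formal negative charge, and it is bonded to N5, which carries the formal positive charge and a methyl group. N5 is double-bonded to C2, a carbon with one hydrogen and a cyano group. The alkene is an enol ether: C9 carries a methoxy group and a methyl group, and its double bond runs to C1, an unsubstituted methylene end. On the product side stands `CO[C@:9]1(C)[CH2:1][C@H:2](C#N)[N:5](C)[CH2:4]1`, a pyrrolidine, which is a saturated five-membered ring with one nitrogen. Two bonds form: C2-C1 forms between the cyano-bearing carbon and the methylene end of the alkene, and C4-C9 forms between the ylide's methylene and the carbon with the methoxy group. C1-C9 drops to a single bond. The nitrogen-carbon double bond of the ylide is gone as well, and the ring nitrogen has no formal charge. C2 and C9 are stereocentres in the product as drawn.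

Reaction energies are differences between the separate, relaxed molecules of the two sides; the geometries come from B3LYP-D3(BJ)/def2-SVP and stay the same at both levels; the comparison is of electronic energies in the gas phase. At B3LYP/def2-SVP this step's reaction energy is -41.2 kcal/mol; at B3LYP-D3(BJ)/def2-SVP it is -50.2 kcal/mol: a shift of -9.0 kcal/mol. Within the class, over 449 counted steps, the median shift is -8.0 kcal/mol, with eight of ten between -9.3 kcal/mol and -6.5 kcal/mol; among those counted, this step lies inside that span. For a further step in this class, the estimate of the reaction energy at B3LYP-D3(BJ)/def2-SVP is the value at B3LYP/def2-SVP less 8.0 kcal/mol; 1.5 kcal/mol is the margin (how far that span reaches from its median); what the margin covers is the shift's spread among the counted steps, not the error of either level. Worked on this step, -41.2 kcal/mol less 8.0 kcal/mol makes -49.2 kcal/mol; at B3LYP-D3(BJ)/def2-SVP the calculation gives -50.2 kcal/mol; the two values lie 1.0 kcal/mol apart, inside the margin.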